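`C[C:4](=[O:9])[C@H:2](C(F)F)[SiH:5](C)C`

Si5-O9 has to be made and Si5-C2 has to be broken in the reaction `C[C:4](=[O:9])[C@H:2](C(F)F)[SiH:5](C)C>>C/[C:4]([O:9][SiH:5](C)C)=[CH:2]/C(F)F`. As drawn, from left to right, this step is a 1,3-shift of a silyl group from carbon to oxygen. The reactant `C[C:4](=[O:9])[C@H:2](C(F)F)[SiH:5](C)C` is a ketone. Its carbonyl carbon C4 carries a methyl group, is double-bonded to the oxygen O9, and is single-bonded to C2. C2 is a stereocentre with four different partners: C4, Si5, a difluoromethyl group and one hydrogen. Si5 bears two methyl groups and one hydrogen, and its fourth bond runs to C2. The product `C/[C:4](=[CH:2]/C(F)F)[O:9][SiH:5](C)C` is a silyl enol ether. In it, Si5 passes from C2 to O9, and the new Si5-O9 bond makes O9 a bridge between silicon and C4. C4-O9 drops to a single bond, while C2-C4 rises to a double bond. C2 now has three partners, namely C4, the difluoromethyl group and its hydrogen, and it is no longer a stereocentre. As drawn, the methyl group on C4 and the difluoromethyl group on C2 stand on opposite sides of the new double bond, with O9 on the same side as the difluoromethyl group. The geometries come from B3LYP-D3(BJ)/def2-SVP and stay the same at both levels; the energies are electronic, in the gas phase; by reaction energy is meant the difference between the reactant and the product, each at its lowest located minimum. For this step the calculation gives a reaction energy of -8.6 kcal/mol at B3LYP/def2-SVP and of -6.9 kcal/mol at B3LYP-D3(BJ)/def2-SVP; that is a shift of +1.7 kcal/mol. For this class (203 counted steps), the shift has a median of +1.4 kcal/mol, eight of ten from +0.2 kcal/mol to +2.8 kcal/mol; this step is among those counted and lies inside that span. For a further step of this class, the estimate of the reaction energy at B3LYP-D3(BJ)/def2-SVP is the value at B3LYP/def2-SVP plus 1.4 kcal/mol, give or take 1.4 kcal/mol, as far as that span reaches from the median; the margin is on the shift between the two levels alone, not on how accurate either level is. On this step: -8.6 kcal/mol plus 1.4 kcal/mol gives -7.2 kcal/mol; the calculation at B3LYP-D3(BJ)/def2-SVP has -6.9 kcal/mol; the difference, 0.3 kcal/mol, is inside the margin.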